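`CO[C:8](=[O:3])[CH-:2][N+:7]#[C:4]c1ccncc1`

As drawn, a pyridine ring sits on C4, and the other end of the chain carries a methyl ester group, with C8 as its carbonyl carbon and O3 as its carbonyl oxygen: `CO[C:8](=[O:3])[CH-:2][N+:7]#[C:4]c1ccncc1>>CO[c:8]1[o:3][c:4](-c2ccncc2)[n:7][cH:2]1`.

The step drawn here, read from left to right, is a ring closure of a C-acyl nitrile ylide to an oxazole.

The reactant is an open chain with two formal charges. C2 bears one hydrogen and the negative charge, and it links C8 to N7. N7 bears the positive charge and a triple bond to C4. The partners of C4 are N7 and the pyridine ring, which is joined through the ring carbon opposite its ring nitrogen. The product is a five-membered ring of O3, C4, N7, C2 and C8, and it carries no formal charge. The new bond is C4-O3, which joins the carbonyl oxygen to the carbon bearing the pyridine ring. No bond is gone as drawn. In a Kekulé drawing of the product, C8-O3 drops to a single bond and C2-C8 rises to a double bond. The same drawing has a double bond for C4-N7, where the reactant has a triple bond.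

One set of geometries, optimised at B3LYP-D3(BJ)/def2-SVP, serves both levels; reaction energies are differences between the reactant and the product, each at its lowest located minimum; the comparison is of electronic energies in the gas phase. This step's reaction energy is -24.7 kcal/mol at B3LYP-D3(BJ)/def2-SVP and -32.2 kcal/mol at ωB97M-V/def2-TZVP; that is a shift of -7.5 kcal/mol. For this class (54 counted steps), the median shift is -7.9 kcal/mol, with eight of ten between -8.7 kcal/mol and -6.6 kcal/mol; this step, not one of those counted, lies inside that span. As to a further step of the class, take 7.9 kcal/mol off the value at B3LYP-D3(BJ)/def2-SVP, and the result estimates that step's reaction energy at ωB97M-V/def2-TZVP; 1.3 kcal/mol is the margin (how far that span reaches from its median); what the margin covers is the shift's spread among the counted steps, not the error of either level. This step by the rule: -24.7 kcal/mol less 7.9 kcal/mol comes to -32.6 kcal/mol; the value computed at ωB97M-V/def2-TZVP is -32.2 kcal/mol, 0.4 kcal/mol away, inside the margin; the rule aside, 7.5 kcal/mol separates the value at B3LYP-D3(BJ)/def2-SVP from the value at ωB97M-V/def2-TZVP.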